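`C1C[N+:5]([O-:7])=[CH:2]C1.C/[CH:8]=[CH:3]/C=O`

Let us start with what sits on the reacting atoms. In the ring on the left, C2 carries one hydrogen and a double bond to N5, and N5 carries O7, which bears the negative charge, while N5 itself bears the positive one. C2 and N5 both belong to a five-membered ring. On the open-chain partner, C3 carries the formyl group and C8 carries the methyl group, and the two are joined by a double bond.

We write the whole step on the board: `C1C[N+:5]([O-:7])=[CH:2]C1.C/[CH:8]=[CH:3]/C=O>>C[C@H:8]1[O:7][N:5]2CCC[C@H:2]2[C@@H:3]1C=O`.

The step drawn here, read from left to right, is a 1,3-dipolar cycloaddition of a nitrone to an alkene.

Reading the drawing, we see C2-C3 and O7-C8 as the two bonds that form, and C2-N5 and C3-C8 each drop to a single bond. A new five-membered ring closes through C2, C3, C8, O7 and N5.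

From these structures one would expect the aldehyde to keep the alkene activated overall. The methyl group on C8 should push the barrier slightly above that of the same alkene without it. The forecaster reasoned that the step must run downhill because two sigma bonds replace two pi bonds. Lost conjugation between alkene and carbonyl should give some of that back.

Now we need an actual height. The level is ωB97M-V/def2-TZVP//B3LYP-D3(BJ)/def2-SVP in the gas phase, the energies are given in electronic energy and a barrier is counted from the separated molecules, unless something else is named. The path computed for this step runs through the exo saddle point. The saddle point comes out with a barrier that comes to 7.4 kcal/mol in electronic energy above the separated molecules at ωB97M-V/def2-TZVP//B3LYP-D3(BJ)/def2-SVP in the gas phase. As for the height of that saddle point, the blind forecast of 15.0 kcal/mol for the barrier in electronic energy above the separated molecules at ωB97M-V/def2-TZVP//B3LYP-D3(BJ)/def2-SVP in the gas phase proved 7.6 kcal/mol too high.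

Let us walk through the kinds of energy, one at a time, and keep the separated molecules as our zero. Zero-point energy brings us to a barrier that comes to 9.2 kcal/mol in electronic energy with zero-point energy above the separated molecules at ωB97M-V/def2-TZVP//B3LYP-D3(BJ)/def2-SVP in the gas phase. Enthalpy brings a barrier that comes to 8.4 kcal/mol in enthalpy above the separated molecules at ωB97M-V/def2-TZVP//B3LYP-D3(BJ)/def2-SVP in the gas phase. Free energy, with every vibration harmonic, gives a barrier that comes to 22.4 kcal/mol in free energy (harmonic, 1 atm) above the separated molecules at ωB97M-V/def2-TZVP//B3LYP-D3(BJ)/def2-SVP in the gas phase.

The soft vibrations deserve a second treatment. Grimme's scheme gives each vibration an entropy between that of a harmonic oscillator and that of a free rotor, closer to the rotor the softer the vibration, while zero-point energy and enthalpy stay harmonic. That treatment yields a barrier that comes to 22.8 kcal/mol in free energy (low modes after Grimme, 1 atm) above the separated molecules at ωB97M-V/def2-TZVP//B3LYP-D3(BJ)/def2-SVP in the gas phase.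

The standard state is the last thing we change. Its new value gives a barrier that comes to 20.9 kcal/mol in free energy (low modes after Grimme, 1 M) above the separated molecules at ωB97M-V/def2-TZVP//B3LYP-D3(BJ)/def2-SVP in the gas phase. The harmonic treatment there gives a barrier that comes to 20.5 kcal/mol in free energy (harmonic, 1 M) above the separated molecules at ωB97M-V/def2-TZVP//B3LYP-D3(BJ)/def2-SVP in the gas phase.

Next we move the zero itself, from the separated molecules to the complex that the two partners form. Counting from that complex, we get a barrier that comes to 16.1 kcal/mol in electronic energy above the complex of the two partners at ωB97M-V/def2-TZVP//B3LYP-D3(BJ)/def2-SVP in the gas phase. The same complex, with low modes and standard state as before, gives a barrier that comes to 18.4 kcal/mol in free energy (low modes after Grimme, 1 M) above the complex of the two partners at ωB97M-V/def2-TZVP//B3LYP-D3(BJ)/def2-SVP in the gas phase.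

Finally, we turn to where the step leads. The product side stands at a reaction energy that comes to -29.9 kcal/mol in electronic energy between the separate, relaxed molecules of the two sides at ωB97M-V/def2-TZVP//B3LYP-D3(BJ)/def2-SVP in the gas phase. The blind forecast of -31.0 kcal/mol for the reaction energy in electronic energy between the separate, relaxed molecules of the two sides at ωB97M-V/def2-TZVP//B3LYP-D3(BJ)/def2-SVP in the gas phase proved 1.1 kcal/mol too low, which counts as a hit. The path itself gives a reaction energy that comes to -19.4 kcal/mol in electronic energy between the minima at the two ends of the path at ωB97M-V/def2-TZVP//B3LYP-D3(BJ)/def2-SVP in the gas phase. Beside it we write a reaction energy that comes to -11.4 kcal/mol in electronic energy between the minima at the two ends of the path at B3LYP-D3(BJ)/def2-SVP in the gas phase.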